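Look at the two molecules on the board, `CC(=O)/[CH:2]=[N+:7](/C)[O-:8]` and `C[C:5]#[C:3]c1ccoc1`. C2 carries an acetyl group and one hydrogen, and it is double-bonded to N7, which bears a methyl group and O8. In the other molecule, C3 carries the furan ring and C5 carries a methyl group, with a triple bond between them. Now write the step out: `CC(=O)/[CH:2]=[N+:7](/C)[O-:8].C[C:5]#[C:3]c1ccoc1>>CC(=O)[C@H:2]1[N:7](C)[O:8][C:5](C)=[C:3]1c1ccoc1`. As drawn, from left to right, this step is a 1,3-dipolar cycloaddition of a nitrone to an alkyne.

What changes as drawn? Two bonds form, C2-C3 and O8-C5, and C2-N7 drops to a single bond. C3-C5 is triple on the left and double on the right, and a ring of five atoms closes.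

What would you expect from the structures alone? The forecaster reasoned that the step would trade a triple bond and a carbon-nitrogen double bond for two new single bonds and a ring double bond. It expected a strongly downhill step, since the second pi bond of the alkyne should be weak. It reasoned that the nitrone would give up its dipolar stabilisation and the acetyl group its full conjugation, which should trim that release of energy. For the barrier, the forecaster thought the acetyl group should make C2 electron-poor, and that this should suit an electron-rich C3. It expected the s-trans arrangement to be the stable one, and that should keep the barrier in check. It argued that the furan ring and the methyl group would have to bend back at the saddle point, and that this distortion should cost energy.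

Before we compare anything, fix the terms: energies are given in electronic energy at ωB97M-V/def2-TZVP//B3LYP-D3(BJ)/def2-SVP in the gas phase and a barrier is counted from the separated molecules, unless something else is named. So how high is the climb? The calculation arrives at a 12.2 kcal/mol barrier at ωB97M-V/def2-TZVP//B3LYP-D3(BJ)/def2-SVP in the gas phase, in electronic energy, above the separated molecules. On the height of this climb, the blind forecast of 16.0 kcal/mol for the barrier in electronic energy above the separated molecules at ωB97M-V/def2-TZVP//B3LYP-D3(BJ)/def2-SVP in the gas phase lies 3.8 kcal/mol over the calculated value.

Does that number depend on the level? Keep the same geometries and change only the level. The barrier in electronic energy above the separated molecules in the gas phase, always with the saddle point and the minima on both sides as optimised at B3LYP-D3(BJ)/def2-SVP, comes to 7.7 kcal/mol at B3LYP-D3(BJ)/def2-SVP, 7.0 kcal/mol at B3LYP-D3(BJ)/6-31G(d), 11.7 kcal/mol at M06-2X/6-311+G(d,p), 9.5 kcal/mol at M06-2X/6-31G(d) and 12.2 kcal/mol at ωB97M-V/def2-TZVP. Now set each of three levels beside the level of the geometries, one at a time. Set against B3LYP-D3(BJ)/def2-SVP, B3LYP-D3(BJ)/6-31G(d)//B3LYP-D3(BJ)/def2-SVP moves the barrier, counted from the separated molecules, by 0.7 kcal/mol: the two values count as about the same; both barriers are in electronic energy in the gas phase. What does the next one do? Set against B3LYP-D3(BJ)/def2-SVP, M06-2X/6-31G(d)//B3LYP-D3(BJ)/def2-SVP raises the barrier, counted from the separated molecules, by 1.8 kcal/mol; both barriers are in electronic energy in the gas phase. And the third? Set against B3LYP-D3(BJ)/def2-SVP, M06-2X/6-311+G(d,p)//B3LYP-D3(BJ)/def2-SVP raises the barrier, counted from the separated molecules, by 4.0 kcal/mol; both barriers are in electronic energy in the gas phase.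

Where does the step lead? The step delivers a reaction energy of -43.2 kcal/mol at ωB97M-V/def2-TZVP//B3LYP-D3(BJ)/def2-SVP in the gas phase, in electronic energy, between the minima at the two ends of the path. The same path shows a reaction energy of -37.2 kcal/mol at B3LYP-D3(BJ)/def2-SVP in the gas phase, in electronic energy, between the minima at the two ends of the path. The two sides also give a reaction energy of -51.3 kcal/mol at ωB97M-V/def2-TZVP//B3LYP-D3(BJ)/def2-SVP in the gas phase, in electronic energy, between the separate, relaxed molecules of the two sides. The blind forecast of -46.0 kcal/mol for the reaction energy in electronic energy between the separate, relaxed molecules of the two sides at ωB97M-V/def2-TZVP//B3LYP-D3(BJ)/def2-SVP in the gas phase lies 5.3 kcal/mol over the calculated value.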